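I read a step like this the way I read any scheme: atoms first, numbers afterwards. At the reactant end of the path stands a single molecule, and the drawing of the step runs `CC(C)[N+:2]([B-:9](F)(F)[CH2:8][CH:3]=[CH2:4])=[CH2:5]>>CC(C)[N:2]([B:9](F)F)[CH2:5][CH2:4][CH:3]=[CH2:8]`. The step drawn here, read from left to right, is a transfer of the allyl group from boron to the imine carbon within the adduct of an allylborane with an imine, over a ring of six, giving an aminoborane.

Take the left side atom by atom. N2 carries an isopropyl group and a formal plus charge, and it is double-bonded to C5, a methylene end. B9 carries two fluorines and a formal minus charge, and it is joined to N2. B9 also holds C8, a methylene carbon joined to C3, and C3 is double-bonded to the terminal carbon C4. Walk round from N2 through B9, C8, C3 and C4 to C5 and you have counted six atoms; a bond between C4 and C5 closes that loop.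

Now the right side. C4-C5 is a new bond and C8-B9 is lost. C3-C8 rises to a double bond, C4-C3 drops to a single bond, and N2-C5 drops to a single bond. Both formal charges are gone, and the boron keeps its two fluorines.

The drawing leaves open where the top of the climb lies, how high it stands and how far the bonds have moved there. For the numbers, unless something else is named, barriers are counted from the minimum at the reactant end of the path and given in electronic energy, in the gas phase, at B3LYP-D3(BJ)/def2-SVP. For the bonds, bond orders are Wiberg bond orders in the IAO basis.

The atoms to watch on the path are C4 and C5, with C8-B9 beside them. The point at 2% of the stretch of the path in which the bonds change has an electronic energy at B3LYP-D3(BJ)/def2-SVP in the gas phase of 3.5 kcal/mol above the minimum at the reactant end of the path, with 2.74 Å for C4-C5 (bond order 0.06), 1.68 Å for C8-B9 (0.81).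

Where does the transition state lie? The transition state lies at 46% of the stretch of the path in which the bonds change. How high does it stand? The calculation gives a barrier that comes to 12.5 kcal/mol above the minimum at the reactant end of the path, in electronic energy at B3LYP-D3(BJ)/def2-SVP in the gas phase. Beside that stands a barrier that comes to 16.7 kcal/mol above the minimum at the reactant end of the path, in electronic energy at ωB97M-V/def2-TZVP//B3LYP-D3(BJ)/def2-SVP in the gas phase.

At the transition state the six reacting atoms N2, B9, C8, C3, C4 and C5 lie in a boat. Is that transition state early, central or late? At the transition state the two forming and breaking bonds stand, on average, at 43% of their change in bond order; under 40% counts as early and over 60% as late, so it is central; the per cent of the stretch measures something else, the place on the way. The path has a single stage.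

Which distances do C4-C5 and C8-B9 have at that saddle point? The point at 46% of the stretch of the path in which the bonds change has an electronic energy at B3LYP-D3(BJ)/def2-SVP in the gas phase of 12.5 kcal/mol above the minimum at the reactant end of the path, with 2.13 Å for C4-C5 (bond order 0.43), 1.95 Å for C8-B9 (0.49). From the point at 46% of that stretch the energy has 36.0 kcal/mol yet to fall to the minimum at the product end of the path. The step has a reaction energy that comes to -23.5 kcal/mol between the minima at the two ends of the path, in electronic energy at B3LYP-D3(BJ)/def2-SVP in the gas phase.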